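`C[C@H:8](O)[C:6](N)=[O:3]`

Study notes on one step, written so I can rerun it in my head later. C8 carries a methyl group, a hydroxyl group and H8. Its neighbour C6 carries the amino group and the carbonyl oxygen O3. The left side is therefore an amide with an alcohol carbon right beside the carbonyl group. The step as drawn is `C[C@H:8](O)[C:6](N)=[O:3]>>C[C@:8]1(O)[O:3][C@H:6]1N`.

Compare the two sides atom by atom. On the right, H8 has moved from one carbon to its neighbour, and O3 is attached to both carbons. C8-H8 breaks, C6-H8 forms and C8-O3 forms. C6-O3 drops to a single bond. So two bonds form and one breaks, all in one step. C6, C8 and O3 now make a three-membered ring. The methyl and hydroxyl groups stay on C8, and the amino group stays on C6. Note to self: H8 is the atom to keep an eye on throughout.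

From these structures one would expect a step that climbs in energy. The forecaster reasoned that the product would give up the stabilised amide. It reasoned that the product would also carry two heteroatoms on a small ring, with the amine and the ring oxygen both on C6. Everything on the right should then lie above the left in energy, so the transition state should be late and should look more like the ring than the open amide.

For the height of the barrier, the forecaster reasoned that a hydride would have to migrate to a carbon already electron-rich from the amide nitrogen. The oxygen would have to bend into a small ring in the same event, and that should add to the cost.

On the sequence, the forecaster assumed that H8 must first loosen from C8. That should leave a partial positive charge on C8 with the hydroxyl stabilising it. The charge should then invite O3 to close the ring. C8-H8 would thus change first, C6-H8 would come next, and C8-O3 would close last. The path would then have two stages through one transition state: hydride migration, then ring closure.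

Now to the calculation. For everything below, the level is B3LYP-D3(BJ)/def2-SVP in the gas phase and the energies are given in electronic energy, unless something else is named; a barrier is counted from the minimum at the reactant end of the path. Charges are IAO charges and bond orders are Wiberg bond orders in the IAO basis.

Three bonds are worth watching along the path: the two bonds to H8 and the ring bond C8-O3. Each gets a length and a bond order at every stop. 1% into the stretch of the path in which the bonds change, the electronic energy at B3LYP-D3(BJ)/def2-SVP in the gas phase stands at 36.7 kcal/mol above the minimum at the reactant end of the path; C6-H8 is 1.73 Å long (bond order 0.06), C8-O3 is 2.34 Å long (0.08), C8-H8 is 1.15 Å long (0.82).

Where does the transition state lie? The transition state lies at 31% of the stretch of the path in which the bonds change. How high does it stand? The calculation gives an 83.1 kcal/mol barrier in electronic energy above the minimum at the reactant end of the path at B3LYP-D3(BJ)/def2-SVP in the gas phase. Right beside it goes an 81.2 kcal/mol barrier in electronic energy above the minimum at the reactant end of the path at ωB97M-V/def2-TZVP//B3LYP-D3(BJ)/def2-SVP in the gas phase. The blind forecast of 75.0 kcal/mol for the barrier in electronic energy above the minimum at the reactant end of the path at B3LYP-D3(BJ)/def2-SVP in the gas phase was 8.1 kcal/mol too low. Then the position of the saddle point: the blind forecast that the transition state would be late holds: judged by how far the bond changes have come, the transition state is late.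

Do the bonds change together or one after the other? Take the two bonds to H8 to begin with. C8-H8 reaches half of its change at 15% of the stretch of the path in which the bonds change, and C6-H8 reaches half of its change at 18% of that stretch. The blind forecast that C8-H8 would change before C6-H8 along the path does not hold: along the path C8-H8 and C6-H8 change together. Now the ring bond. C8-O3 reaches half of its change at 63% of the stretch of the path in which the bonds change. Along the path C8-O3 lags behind C8-H8. For the whole path, the blind forecast that the path would run in two stages does not hold: the path has a single stage.

Now the other side of the saddle point: what is left of the bond from C8 to H8, and where does the ring bond stand? 76% into the stretch of the path in which the bonds change, the electronic energy at B3LYP-D3(BJ)/def2-SVP in the gas phase stands at 63.1 kcal/mol above the minimum at the reactant end of the path; C6-H8 is 1.12 Å long (bond order 0.91), C8-O3 is 1.88 Å long (0.58), C8-H8 is 2.23 Å long (0.00). At 76% of that stretch the path is not yet at its end: the energy there lies 29.6 kcal/mol above the minimum at the product end of the path. The calculation closes with a reaction energy of 33.5 kcal/mol in electronic energy between the minima at the two ends of the path at B3LYP-D3(BJ)/def2-SVP in the gas phase.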